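`Fc1ccccc1[C:2]#[N+:8][S-:6].C[C:9]#[C:5]C=O`

The bonds to be made are C2-C5 and S6-C9, and the bonds to be taken down in order are C2-N8 and C5-C9, all of them in `Fc1ccccc1[C:2]#[N+:8][S-:6].C[C:9]#[C:5]C=O>>C[c:9]1[s:6][n:8][c:2](-c2ccccc2F)[c:5]1C=O`. The step drawn here, read from left to right, is a 1,3-dipolar cycloaddition of a nitrile sulfide to an alkyne.

No bond has to be broken outright: C2-N8 and C5-C9 stay as links between the same atoms and end up inside the new ring.

Start with the nitrile sulfide, `Fc1ccccc1[C:2]#[N+:8][S-:6]`. C2 is triple-bonded to N8 in this drawing, N8 carries the formal positive charge, and S6, bonded to N8, carries the formal negative charge. S6 and N8 bear no other group. C2 bears the aryl group, a benzene ring with a fluorine on the ring carbon next to the one joined to C2.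

The other partner is the alkyne, `C[C:9]#[C:5]C=O`, a chain of four carbons. C5 and C9 are the two carbons of the triple bond. C9 bears a methyl group. C5 bears an aldehyde group, whose carbon is joined straight to C5. The two ends of the alkyne carry different groups, so the labels matter: which alkyne carbon meets which end of the nitrile sulfide settles what the product looks like.

Here the pairing is plain from the labels: C2 goes to C5, and S6 goes to C9. The aryl-bearing carbon meets the aldehyde-bearing carbon, and the sulfur end meets the methyl-bearing carbon. C2-C5 forms between two carbons that each carry a carbon substituent. S6-C9 forms between sulfur and the carbon with the methyl group.

The product is the isothiazole `C[c:9]1[s:6][n:8][c:2](-c2ccccc2F)[c:5]1C=O`, and its ring has five atoms. Walking round it from sulfur, S6 is joined to N8, N8 to C2, C2 to C5, C5 to C9, and C9 back to S6. The aryl group stands on C2, next to the aldehyde group on C5, and the methyl group stands on C9, next to S6. Every atom of both partners stays in the product, no hydrogen moves, and the formal charges of the drawing are gone.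

Counted from the complex of the two partners, the energies are electronic, at B3LYP-D3(BJ)/def2-SVP in the gas phase; how far a bond has come is measured by the share made of its change in Wiberg bond order from end to end of the path. This step's barrier is 15.2 kcal/mol and its reaction energy -65.7 kcal/mol. The saddle point in numbers: C2-C5 2.44 Å (bond order 0.18) and S6-C9 2.48 Å (bond order 0.33). The 205 steps of its class, computed alike, have a median of 18% for how far the two forming bonds have come at the saddle point, and eight of ten lie between 16% and 20%; here it is 21% on the mean: this step lies at the upper edge of that span, within a point of its end. These steps split at their median reaction energy, -75.4 kcal/mol: the more downhill half has its saddle points at a median of 17%, the other half at 19%: in this class the bonds have come less far at the saddle points of the more downhill steps; this step is of the less downhill half. Three classes, computed alike and ordered by their median reaction energies, each with that median and, behind it, the median of how far the bonds have come at its saddle points: this step's own class, 205 steps: -75.4 kcal/mol, 18%; 36 steps of the kind a transfer of two hydrogens from an amine borane to an imine: -19.1 kcal/mol, 38%; 34 steps of the kind a Nazarov cyclisation: -2.8 kcal/mol, 45%. A next step of this step's class has 2 points to allow for around the class's median: eight of ten or more of its steps keep within that; less far the more downhill that next step is. B3LYP-D3(BJ)/def2-SVP puts this step's reaction energy too high: on the same geometries ωB97M-V/def2-TZVP gives -76.4 kcal/mol. At ωB97M-V/def2-TZVP the median reaction energy for this step's class would be about -83 kcal/mol in place of -75.4 kcal/mol.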